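In `Cl/[CH:2]=[CH:4]/[CH:5]=[CH2:1].COc1ccccc1[CH:7]=[O:8]>>COc1ccccc1[C@@H:7]1[C@H:2](Cl)[CH:4]=[CH:5][CH2:1][O:8]1`, chlorine sits on C2, one end of the chain C2, C4, C5, C1, and the other end, C1, is a methylene end with no substituent. The aldehyde carbon C7 bears a benzene ring, and a methoxy group stands on the ring carbon next to the point of attachment. O8 is the carbonyl oxygen. Two new bonds form, C2-C7 and C1-O8, and they close a six-membered ring that holds O8. C4-C5 rises to a double bond. C2-C4, C5-C1 and C7-O8 each drop to a single bond. As drawn, from left to right, this step is a hetero-Diels-Alder reaction of a diene with a heterodienophile. The saddle point in question is the endo one.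

The forecaster expected a demanding step in the gas phase with no catalyst. It reasoned that a carbonyl is a poor dienophile for a neutral diene unless an acid activates its oxygen. The forecaster thought that the strong pi bond and the high empty orbital of the carbonyl would stand in the way. The loss of conjugation between the aryl ring and the carbonyl should add to the cost. The forecaster judged that the chlorine on C2 would neither strongly activate nor deactivate the diene. For the overall change, the forecaster reasoned that trading three pi bonds for two sigma bonds and one pi bond should be favourable. It argued that the strength of the carbonyl pi bond and the lost conjugation would trim that gain.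

How high is the step? Energies are given in electronic energy at ωB97M-V/def2-TZVP//B3LYP-D3(BJ)/def2-SVP in the gas phase and a barrier is counted from the separated molecules, unless something else is named. The calculation gives a 26.1 kcal/mol barrier in electronic energy above the separated molecules at ωB97M-V/def2-TZVP//B3LYP-D3(BJ)/def2-SVP in the gas phase. The blind forecast of 30.0 kcal/mol for the barrier in electronic energy above the separated molecules at ωB97M-V/def2-TZVP//B3LYP-D3(BJ)/def2-SVP in the gas phase was 3.9 kcal/mol too high.

The complex of the two partners offers a starting point of its own. Counted from there, the saddle point stands at a 29.8 kcal/mol barrier in electronic energy above the complex of the two partners at ωB97M-V/def2-TZVP//B3LYP-D3(BJ)/def2-SVP in the gas phase. Counted from the complex of the two partners the barrier in electronic energy at B3LYP-D3(BJ)/def2-SVP in the gas phase is 6.1 kcal/mol higher than counted from the separated molecules. One caution: in a basis of this size each partner borrows the other's basis functions once the two are close, which lowers the complex and the transition state by a few kcal/mol against the separated molecules (basis-set superposition).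

The method is the next thing to vary, with the structures held fixed. One set of structures, the saddle point and the minima on both sides as optimised at B3LYP-D3(BJ)/def2-SVP, gives a barrier in electronic energy above the separated molecules in the gas phase of 20.1 kcal/mol at B3LYP-D3(BJ)/def2-SVP, 23.6 kcal/mol at M06-2X/6-311+G(d,p), 22.5 kcal/mol at M06-2X/6-31G(d), 18.4 kcal/mol at PBE0-D3(BJ)/def2-SVP and 26.1 kcal/mol at ωB97M-V/def2-TZVP. Read as a shift, from B3LYP-D3(BJ)/def2-SVP to M06-2X/6-31G(d)//B3LYP-D3(BJ)/def2-SVP the barrier, counted from the separated molecules, rises by 2.4 kcal/mol; both barriers are in electronic energy in the gas phase. Likewise, from B3LYP-D3(BJ)/def2-SVP to M06-2X/6-311+G(d,p)//B3LYP-D3(BJ)/def2-SVP the barrier, counted from the separated molecules, rises by 3.5 kcal/mol; both barriers are in electronic energy in the gas phase. In the other direction, from B3LYP-D3(BJ)/def2-SVP to PBE0-D3(BJ)/def2-SVP//B3LYP-D3(BJ)/def2-SVP the barrier, counted from the separated molecules, falls by 1.7 kcal/mol; both barriers are in electronic energy in the gas phase.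

Continuum solvent enters last. The barrier, counted from the separated molecules, rises by 1.9 kcal/mol on the way from the gas phase into a conductor-like polarizable continuum model of acetonitrile, at B3LYP-D3(BJ)/def2-SVP, in electronic energy. With a second model of that solvent, the barrier, counted from the separated molecules, rises by 1.2 kcal/mol on the way from the gas phase into the SMD (solvation model based on density) continuum model of acetonitrile, at B3LYP-D3(BJ)/def2-SVP, in electronic energy. With the other solvent, the barrier, counted from the separated molecules, rises by 1.2 kcal/mol on the way from the gas phase into the SMD (solvation model based on density) continuum model of toluene, at B3LYP-D3(BJ)/def2-SVP, in electronic energy.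

The step leads on to the ring. The path ends at a -17.8 kcal/mol reaction energy in electronic energy between the minima at the two ends of the path at ωB97M-V/def2-TZVP//B3LYP-D3(BJ)/def2-SVP in the gas phase. The geometry's own method gives a -13.3 kcal/mol reaction energy in electronic energy between the minima at the two ends of the path at B3LYP-D3(BJ)/def2-SVP in the gas phase. The separate molecules give a -25.3 kcal/mol reaction energy in electronic energy between the separate, relaxed molecules of the two sides at ωB97M-V/def2-TZVP//B3LYP-D3(BJ)/def2-SVP in the gas phase. The blind forecast of -15.0 kcal/mol for the reaction energy in electronic energy between the separate, relaxed molecules of the two sides at ωB97M-V/def2-TZVP//B3LYP-D3(BJ)/def2-SVP in the gas phase was 10.3 kcal/mol too high.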